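`CC(C)(C)[CH2:4][CH2:1][N+:8](C)(C)[O-:5]`

One bond has to be made, H4-O5, and two have to be broken, H4-C4 and C1-N8, in `CC(C)(C)[CH2:4][CH2:1][N+:8](C)(C)[O-:5]>>CC(C)(C)[CH:4]=[CH2:1].C[N:8](C)[OH:5]`. As drawn, from left to right, this step is a Cope elimination. The reactant is a neutral amine oxide with two formal charges inside it: N8 carries the plus charge and O5, joined to N8 by a single bond, carries the minus charge. Besides O5, N8 bears two methyl groups and the carbon C1. C1 is a methylene group that joins N8 to C4. C4 is a second methylene group, and it bears a tert-butyl group along with H4 and one further hydrogen. O5 and H4 sit in the same molecule, linked through the chain O5, N8, C1, C4, and the drawing holds no outside base. Two neutral molecules come out, with no formal charge on either. C4-C1 rises to a double bond, which leaves C1 a terminal methylene and C4 a carbon with the tert-butyl group and one hydrogen. In the second product N8 is a neutral amine nitrogen with its two methyl groups and O5, now a hydroxyl oxygen bearing the former H4. Gas phase, electronic energies, barriers from the reactant at its lowest located minimum; the geometries come from B3LYP-D3(BJ)/def2-SVP. Between B3LYP-D3(BJ)/def2-SVP and B3LYP-D3(BJ)/def2-TZVP this step's barrier moves by +4.2 kcal/mol: from 18.2 kcal/mol to 22.4 kcal/mol. Computed alike, 81 steps of its class show a median move of +2.8 kcal/mol; between +1.5 kcal/mol and +3.7 kcal/mol fall eight of ten moves: this step lies over the upper end of that span. For a next step of this class computed alike, add the class's median to its barrier at B3LYP-D3(BJ)/def2-SVP and allow 1.3 kcal/mol either way for the barrier at B3LYP-D3(BJ)/def2-TZVP: eight of ten or more of the steps counted came within the allowance. Before anything is added, this step's two barriers stand 4.2 kcal/mol apart; the class's median added gives a sum of 21.0 kcal/mol, 1.4 kcal/mol away: outside the allowance. The 81 steps counted include this step.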